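At the reactant end of the path, before any bond has started to change, the two molecules are still those on the left of this scheme: `C[C:8](C)=[S+:1][O-:2].CCOC(=O)[C:4]#[CH:7]>>CCOC(=O)[C:4]1=[CH:7][C:8](C)(C)[S:1][O:2]1`. The step drawn here, read from left to right, is a 1,3-dipolar cycloaddition of a sulfine (a thiocarbonyl oxide) to an alkyne.

Take the left side atom by atom. The sulfine, `C[C:8](C)=[S+:1][O-:2]`, has a chain of three reacting atoms: C8, S1 and O2. C8 carries two methyl groups and no hydrogen, and a double bond joins it to S1. S1 carries the formal positive charge. A single bond joins S1 to O2, and O2 carries the formal negative charge.

The alkyne, `CCOC(=O)[C:4]#[CH:7]`, has a triple bond between C4 and C7. C7 is the terminal carbon and bears one hydrogen. C4 bears the ester group, attached through its carbonyl carbon, with the ethyl group at the far oxygen of the ester. The carbonyl group therefore stands right next to one of the two reacting alkyne carbons, and the other reacting carbon has only its hydrogen.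

Now read across to the right side, `CCOC(=O)[C:4]1=[CH:7][C:8](C)(C)[S:1][O:2]1`. The two ends of the sulfine chain each take one alkyne carbon, and S1 in the middle of the chain gains no new partner. C8-C7 forms, joining the carbon with the two methyl groups to the carbon with the hydrogen. O2-C4 forms, joining the oxygen of the sulfine to the carbon with the ester group. C8-S1 drops to a single bond. C8 then has four single bonds, to its two methyl groups, to S1 and to C7. C7-C4 goes from a triple bond to a double bond, and the ester group and the hydrogen stay on the carbons that held them. Nothing breaks in the drawing, and the product carries no formal charges.

Walk round the product and the ring runs from C4 to C7, on to C8, to S1, to O2 and back to C4. The two methyl groups stay on C8 throughout.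

At the saddle point the reacting atoms C8, S1, O2, C4 and C7 form a ring of five atoms.

At B3LYP-D3(BJ)/def2-SVP in the gas phase: electronic energies, counted from the complex of the two partners; a bond's progress is the share made of its change in Wiberg bond order between the path's two ends. 19.0 kcal/mol is the barrier, -54.1 kcal/mol the reaction energy. The saddle point in numbers: C8-C7 2.04 Å (bond order 0.44) and O2-C4 2.35 Å (bond order 0.22). At the saddle point the two forming bonds have come 32% of their way on the mean; its class, 405 steps computed alike, has a median of 30%, with eight of ten from 28% to 31%: this step lies at the upper edge of that span, within a point of its end. Of these steps the half with a reaction energy of -57.5 kcal/mol or under has its saddle points at a median of 29%, the other half at 30%: within a point of each other: in this class the two halves do not part; this step is of the less downhill half. Three classes, computed alike and ordered by their median reaction energies, each with that median and, behind it, the median of how far the bonds have come at its saddle points: this step's class, 405 steps: -57.5 kcal/mol, 30%; a [2+2] cycloaddition of two ketenes to a 4-alkylidene beta-lactone (the diketene type), 251 steps: -30.8 kcal/mol, 33%; a Cope rearrangement, 509 steps: -2.0 kcal/mol, 49%. In this step's class the bonds have come within 2 points of the class's median in eight of ten or more of the steps: so much to allow for on a next step of the class. The def2-SVP basis is too small for the bonds of oxidised sulfur. With the geometries unchanged, a better level, ωB97M-V/def2-TZVP, gives this step a barrier of 26.8 kcal/mol and a reaction energy of -46.3 kcal/mol. At ωB97M-V/def2-TZVP the median reaction energy for this step's class would be about -50 kcal/mol in place of -57.5 kcal/mol.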